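In the step `C[NH:9][O:2][CH:7](C)C>>C[N@@H+:9]([O-:2])[CH:7](C)C`, N9 carries a methyl group and one hydrogen, and C7 carries two methyl groups and one hydrogen. A carbon-nitrogen bond forms and a carbon-oxygen bond breaks: this step and the other members of its class, steps that start from one molecule, taken from two public data sets and computed anew, share this pattern of bonds. The class takes in which changing bonds share an atom and leaves out all else in a structure; in size the members go up to 10 non-hydrogen atoms. The reactant is a neutral open chain in which the three reacting atoms lie in a row: N9, O2, C7. C7 is the central carbon of an isopropyl group, and that group is attached to the chain through O2 alone. N9 has three neighbours, the methyl carbon, one hydrogen and O2, and carries no formal charge. O2 has two neighbours, N9 and C7, and carries no formal charge either. C7 and N9 are not bonded in the reactant; they are linked through O2. The two changing bonds meet at C7: C7-O2 breaks and C7-N9 forms in the same step. In the product the new bond joins the isopropyl group to N9, which now bears four substituents, the methyl group, the isopropyl group, one hydrogen and O2, and a formal positive charge. The drawing gives N9 a defined configuration. O2 now has N9 as its sole neighbour and bears a formal negative charge. Counted from the minimum at the reactant end of the path: electronic energies, gas phase, geometries from B3LYP-D3(BJ)/def2-SVP throughout. Between M06-2X/def2-TZVP and ωB97M-V/def2-TZVP this step's barrier moves by -2.5 kcal/mol: from 77.8 kcal/mol to 75.3 kcal/mol. Of its class 120 steps are computed alike: for them that move has a median of -2.3 kcal/mol, and eight of ten lie between -3.1 kcal/mol and -0.2 kcal/mol: this step lies inside that span. What to allow for on a next step of this class computed alike: 2.1 kcal/mol around the barrier at M06-2X/def2-TZVP with the class's median added, as in eight of ten or more of these steps. Left as it stands, this step's 77.8 kcal/mol at M06-2X/def2-TZVP lies 2.5 kcal/mol from its barrier at ωB97M-V/def2-TZVP; the sum with the median, 75.5 kcal/mol, is 0.2 kcal/mol off, within the allowance. This step is itself among the 120 steps counted.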